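The ring in which the bonds change holds five atoms at the saddle point of `COC(=O)[N:6]=[N+:9]=[N-:2].CCC/[CH:3]=[CH:7]/C>>CCC[C@@H:3]1[N:2]=[N:9][N:6](C(=O)OC)[C@H:7]1C`: N6, N9 and N2 of the azide, and C3 and C7 of the alkene. The step drawn here, read from left to right, is a 1,3-dipolar cycloaddition of an azide to an alkene.

In `COC(=O)[N:6]=[N+:9]=[N-:2]` the chain of three nitrogens runs from N6, which carries the ester group, through N9, with its formal positive charge, to N2, with its formal negative charge. In `C/[CH:7]=[CH:3]/CCC` a double bond joins C7, which bears a methyl group, to C3, which bears a propyl chain. Two bonds form, N6-C7 and N2-C3. N6-N9 drops to a single bond, and C7-C3 drops to a single bond. In the product, N2 and N9 are joined by a double bond, and the ester group stands on N6.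

The saddle point and the minima on both sides were optimised at B3LYP-D3(BJ)/def2-SVP, and each of the other levels is a single point on those structures. How high is the barrier at the geometry's own level? What do the other levels give? How far does each stand from the geometry's own value?

Unless something else is named, barriers are counted from the separated molecules and given in electronic energy, in the gas phase, at B3LYP-D3(BJ)/def2-SVP. The starting point of the comparison is a 13.0 kcal/mol barrier in electronic energy above the separated molecules at B3LYP-D3(BJ)/def2-SVP in the gas phase. The calculation next delivers a 19.4 kcal/mol barrier in electronic energy above the separated molecules at M06-2X/6-311+G(d,p)//B3LYP-D3(BJ)/def2-SVP in the gas phase. Beside it stands an 18.9 kcal/mol barrier in electronic energy above the separated molecules at ωB97X-D/6-311+G(d,p)//B3LYP-D3(BJ)/def2-SVP in the gas phase. The remaining level, on another basis set, supplies a 16.9 kcal/mol barrier in electronic energy above the separated molecules at PBE0-D3(BJ)/def2-TZVP//B3LYP-D3(BJ)/def2-SVP in the gas phase.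

What separates the two ends of the step? The geometry's own level assigns it a -31.8 kcal/mol reaction energy in electronic energy between the separate, relaxed molecules of the two sides at B3LYP-D3(BJ)/def2-SVP in the gas phase. The pair with the shared basis set opens with a -35.2 kcal/mol reaction energy in electronic energy between the separate, relaxed molecules of the two sides at M06-2X/6-311+G(d,p)//B3LYP-D3(BJ)/def2-SVP in the gas phase. Its second member contributes a -35.1 kcal/mol reaction energy in electronic energy between the separate, relaxed molecules of the two sides at ωB97X-D/6-311+G(d,p)//B3LYP-D3(BJ)/def2-SVP in the gas phase. The remaining level closes the series with a -33.8 kcal/mol reaction energy in electronic energy between the separate, relaxed molecules of the two sides at PBE0-D3(BJ)/def2-TZVP//B3LYP-D3(BJ)/def2-SVP in the gas phase.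

Now the shifts of the barrier, level by level and in the same order. For the opening member of the pair, set against B3LYP-D3(BJ)/def2-SVP, M06-2X/6-311+G(d,p)//B3LYP-D3(BJ)/def2-SVP raises the barrier, counted from the separated molecules, by 6.4 kcal/mol; both barriers are in electronic energy in the gas phase. For its partner, set against B3LYP-D3(BJ)/def2-SVP, ωB97X-D/6-311+G(d,p)//B3LYP-D3(BJ)/def2-SVP raises the barrier, counted from the separated molecules, by 5.9 kcal/mol; both barriers are in electronic energy in the gas phase. For the level on the other basis set, set against B3LYP-D3(BJ)/def2-SVP, PBE0-D3(BJ)/def2-TZVP//B3LYP-D3(BJ)/def2-SVP raises the barrier, counted from the separated molecules, by 3.9 kcal/mol; both barriers are in electronic energy in the gas phase.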